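`CCC[CH2:1][OH:8].Clc1ccccc1[CH:4]=[O:6]>>CCC[CH:1]=[O:8].Clc1ccccc1[CH2:4][OH:6]`

`CCC[CH2:1][OH:8].N#Cc1cccc([CH:4]=[O:6])c1>>CCC[CH:1]=[O:8].N#Cc1cccc([CH2:4][OH:6])c1`

As drawn, from left to right, either reaction is an uncatalysed transfer of two hydrogens from an alcohol to a carbonyl group.

The one change between the two structures is the aryl group on C4: a 2-chlorophenyl ring in the 2-chlorophenyl member, a 3-cyanophenyl ring in the 3-cyanophenyl member. That group stands directly on C4, an atom that gains a bond to hydrogen. The chlorine and the cyano group themselves stand on the ring, away from the reacting atoms. In the 2-chlorophenyl member the chlorine is on the ring carbon next to the one that carries C4; in the 3-cyanophenyl member one ring carbon separates the cyano group from that carbon. The alcohol in both members is butanol, a straight chain of four carbons whose end carbon C1 carries the oxygen O8, with H8 on O8 and H1 on C1. The other molecule in each member is an aromatic aldehyde, with C4 doubly bonded to O6. The bond changes are the same in both members. H1-C4 forms and H8-O6 forms, while H1-C1 breaks and O8-H8 breaks. C1-O8 rises to a double bond, and C4-O6 drops to a single bond. Each member gives butanal, with its carbonyl group at C1 and O8, and a benzylic alcohol, in which C4 carries the former H1 and O6 carries the former H8.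

All barriers here are electronic energies from one level, B3LYP-D3(BJ)/def2-SVP; one set of geometries, from the gas phase, serves both media; a gap is called only where it is larger than 1.0 kcal/mol; the two barriers have the same kind of zero: the separated molecules. The 2-chlorophenyl member's barrier stands at 16.5 kcal/mol and the 3-cyanophenyl member's at 18.6 kcal/mol in the gas phase; between the two lies a gap of 2.1 kcal/mol, the 2-chlorophenyl member being the lower. In a conductor-like polarizable continuum model of toluene one finds a barrier of 17.8 kcal/mol for the 2-chlorophenyl member and of 19.7 kcal/mol for the 3-cyanophenyl member; the gap is 1.9 kcal/mol, and the lower barrier is the 2-chlorophenyl member's. Between the gas phase and the conductor-like model of toluene the two barriers move by +1.3 kcal/mol (the 2-chlorophenyl member) and +1.1 kcal/mol (the 3-cyanophenyl member); with its sign, as the 3-cyanophenyl member's barrier less the 2-chlorophenyl member's, the gap reads +2.1 kcal/mol and then +1.9 kcal/mol: a move of 0.2 kcal/mol. With 271 pairs of 267 reactions of this class counted, by size, the median move is 1.4 kcal/mol for a barrier and 0.2 kcal/mol for a gap, and eight gaps of ten move by 0.5 kcal/mol or less; where the gap is called in the gas phase, in 163 pairs, the order holds in the conductor-like model of toluene in 144, turns in none and is too close to call in 19; this pair is one of those counted. Should a further pair of this class come up, take the gap in the gas phase as the estimate of the gap in the conductor-like model of toluene, usually to within 0.5 kcal/mol; a barrier by itself moves by 1.4 kcal/mol in the median, at least twice as far as a gap (0.2 kcal/mol); these numbers leave aside how near the continuum model comes to the truth. Here the gap moves by 0.2 kcal/mol, which is within the allowance of 0.5 kcal/mol; the 2-chlorophenyl member has the lower barrier in the gas phase and in the conductor-like model of toluene alike: the order holds.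

How often such an estimate holds was counted on some computed cases of the class; for further cases it may hold less often.

The gas-phase barriers are better taken from ωB97M-V/def2-TZVP, which on the same geometries gives 24.7 kcal/mol for the 2-chlorophenyl member and 26.5 kcal/mol for the 3-cyanophenyl member.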